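`O=[C:6]([CH:4]=[N+:2]=[N-:3])[CH2:8]c1ccncc1>>[N:3]#[N:2].O=[C:6]=[CH:4][CH2:8]c1ccncc1`

`Cl[CH2:8][C:6]([CH:4]=[N+:2]=[N-:3])=[O:1]>>[N:3]#[N:2].Cl[CH2:8][CH:4]=[C:6]=[O:1]`

Read from left to right, both reactions drawn here are of one class: each is a Wolff rearrangement.

The single change between the two structures is the group on C8: the 4-pyridyl member has a pyridine ring there, joined through the ring carbon opposite the ring nitrogen, and the chloro member has a chlorine atom. The rest of the two starting molecules is the same. Each is a diazoketone built on a chain of three carbons: C8, a methylene carbon, at one end; C6, the carbonyl carbon, in the middle; and C4, the diazo carbon, at the other end, with one hydrogen and the N2-N3 unit on it.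

The drawn changes are the same in both members. C8-C6 breaks, C4-N2 breaks and C8-C4 forms, and C6-C4 rises to a double bond and N2-N3 to a triple bond. N2 and N3 leave as a molecule of dinitrogen. The other product is a ketene, with C6 still holding its oxygen and C4 now holding C8. The varied group therefore sits directly on an atom that loses one bond and gains another, and its own bond to C8 is drawn intact on both sides. It ends up on the methylene carbon attached to the ketene.

Both members' barriers are counted from the reactant at its lowest located minimum; a gap is called only where it is larger than 1.0 kcal/mol; the energies in both media rest on the geometries optimised in the gas phase; electronic energy and the level B3LYP-D3(BJ)/def2-SVP apply to every barrier here.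

In the gas phase, the 4-pyridyl member has a barrier of 43.6 kcal/mol and the chloro member one of 49.0 kcal/mol; between the two lies a gap of 5.4 kcal/mol, the 4-pyridyl member being the lower.

The 4-pyridyl member comes to a barrier of 42.8 kcal/mol in a conductor-like polarizable continuum model of acetonitrile, the chloro member to one of 46.6 kcal/mol: the 4-pyridyl member has the lower barrier, by 3.8 kcal/mol.

Going from the gas phase to the conductor-like model of acetonitrile, the barrier of the 4-pyridyl member moves by -0.8 kcal/mol, that of the chloro member by -2.4 kcal/mol; taken as the chloro member's barrier less the 4-pyridyl member's, the gap is +5.4 kcal/mol in the gas phase and +3.8 kcal/mol in the conductor-like model of acetonitrile, a move of 1.6 kcal/mol.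

Taking the counted pairs of the class together, 65 pairs of 69 reactions, a single barrier moves by a median of 0.5 kcal/mol, the gap of a pair by a median of 0.3 kcal/mol, signs left aside; eight of ten gaps stay within 0.7 kcal/mol; of the 24 pairs with a called gap in the gas phase the order is the same in the conductor-like model of acetonitrile for 19, the other way round for none and too close to call for 5; this pair is among those counted.

If a further pair of this class is in question, what the gap is in the gas phase serves as the estimate in the conductor-like model of acetonitrile, and eight of ten stay within 0.7 kcal/mol of that; the barriers themselves move somewhat further: 0.5 kcal/mol in the median against 0.3 kcal/mol, less than twice as far; none of these numbers says how accurate the continuum model is.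

For this pair the gap's move is 1.6 kcal/mol: beyond the 0.7 kcal/mol that covers eight cases of ten; the order of the two holds, with the 4-pyridyl member the lower in the gas phase as in the conductor-like model of acetonitrile.

How often such an estimate holds was counted on some computed cases of the class; for further cases it may hold less often.

B3LYP-D3(BJ)/def2-SVP puts the gas-phase barriers too high: on the same geometries ωB97M-V/def2-TZVP gives 34.0 kcal/mol for the 4-pyridyl member and 38.0 kcal/mol for the chloro member.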